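In `COC(=O)c1ccc(-[n:1]2[n:5][c:8](C)[o:6][c:9]2=O)cc1>>COC(=O)c1ccc([N-:1][N+:5]#[C:8]C)cc1.O=[C:9]=[O:6]`, no bond has to be made between atoms that were unconnected, and the two bonds that have to break are C8-O6 and N1-C9.

The step drawn here, read from left to right, is a loss of carbon dioxide from a 1,3,4-oxadiazol-2(3H)-one to a nitrile imine.

What does the starting molecule look like? The reactant `COC(=O)c1ccc(-[n:1]2[n:5][c:8](C)[o:6][c:9]2=O)cc1` holds a five-membered ring of two nitrogens, two carbons and one oxygen. Going round it, N1 is bonded to N5, N5 to C8, C8 to O6, O6 to C9, and C9 back to N1.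

What sits on those atoms? N1 carries a benzene ring, and the para position of that benzene ring holds a methyl ester group. C8 carries a methyl group. C9 carries a carbonyl oxygen outside the ring. N5 and O6 carry no substituent. In the ring, N5 and C8 are joined by a double bond.

What leaves? Cutting C8-O6 and N1-C9 opens the ring at two places and frees a piece made of C9, O6 and the carbonyl oxygen. That piece is `O=[C:9]=[O:6]`. C9-O6 rises to a double bond, and C9 now bears two double bonds to oxygen.

What stays behind? N1, N5 and C8 remain as an open chain in `C[C:8]#[N+:5][N-:1]c1ccc(C(=O)OC)cc1`. C8-N5 rises to a triple bond. N5 now bears a positive formal charge, and N1 bears a negative formal charge beside its benzene ring.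

Gas phase, electronic energies, barriers from the reactant at its lowest located minimum; the geometries come from B3LYP-D3(BJ)/def2-SVP. This step's barrier reads 53.5 kcal/mol at B3LYP-D3(BJ)/def2-SVP and 51.0 kcal/mol at B3LYP-D3(BJ)/def2-TZVP, a move by -2.5 kcal/mol. For that change the class's median is -2.6 kcal/mol over 54 steps computed alike; eight of ten lie between -3.3 kcal/mol and -2.5 kcal/mol; this step lies at the upper edge of that span. Add the class's median to a barrier at B3LYP-D3(BJ)/def2-SVP: in eight of ten or more of these steps the sum lay within 0.7 kcal/mol of the barrier at B3LYP-D3(BJ)/def2-TZVP; on a next step of the class allow for as much. This step's own sum, 50.9 kcal/mol, misses its barrier at B3LYP-D3(BJ)/def2-TZVP by 0.1 kcal/mol: within the allowance; without the median added the miss is 2.5 kcal/mol; this step is one of the 54 steps counted.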